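Read the groups on the reacting atoms straight off the drawing: `C[N+:5](=[CH2:4])[N-:8]C(=O)C(F)(F)F.CNC(=O)[CH:9]=[CH2:6]>>CNC(=O)[C@H:9]1[CH2:4][N:5](C)[N:8](C(=O)C(F)(F)F)[CH2:6]1`. As drawn, from left to right, this step is a 1,3-dipolar cycloaddition of an azomethine imine to an alkene.

On the left stand two molecules. In the azomethine imine, C4 is a methylene end, double-bonded to N5. N5 carries a methyl group and a formal positive charge, and it is also bonded to N8. N8 carries a formal negative charge and a trifluoroacetyl group, whose carbonyl carbon is joined directly to it. In the alkene, C6 is a methylene end with two hydrogens and no other group. C9 is its partner in the double bond: it bears one hydrogen and the methylcarbamoyl group, an amide whose nitrogen has one methyl and one hydrogen on it.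

The new connections pair the ends of the two molecules. C4-C9 forms, joining the methylene end of the azomethine imine to the substituted alkene carbon. N8-C6 forms, joining the acylated nitrogen to the methylene end of the alkene. C4-N5 drops to a single bond, and C9-C6 drops to a single bond. The formal charges on N5 and N8 are gone in the product, where both nitrogens are neutral. That product is a saturated ring of five atoms, two of them adjacent nitrogens, and C9 is drawn in it as a stereocentre.

Nothing was optimised in a solvent model: the gas-phase geometries are kept, and the energy in such a model is computed on them as they are; every barrier here is an electronic energy at B3LYP-D3(BJ)/def2-SVP; the zero of every barrier is the separated molecules. From a conductor-like polarizable continuum model of acetonitrile to the SMD (solvation model based on density) continuum model of acetonitrile this step's barrier goes from 4.0 kcal/mol to 3.3 kcal/mol; that makes a shift of -0.7 kcal/mol. Across the 247 steps counted in this class, the barrier shifts by a median of -0.7 kcal/mol, in eight of ten steps by -1.2 kcal/mol to -0.4 kcal/mol; this step, itself counted, lies within that span. With a further step of the class in view, its barrier in the conductor-like model of acetonitrile less 0.7 kcal/mol stands for the one in the SMD model of acetonitrile, the margin being 0.5 kcal/mol (so far does the span reach from its median); the margin tells how well the one model's barrier can stand in for the other's, nothing on either model's accuracy; more than half of the median shift is margin here (0.5 kcal/mol of 0.7 kcal/mol): the direction carries to a further step, the size much less so. Put to this step, the rule gives 4.0 kcal/mol less 0.7 kcal/mol, or 3.3 kcal/mol: to the tenth the barrier computed in the SMD model of acetonitrile; with nothing taken off the gap would be 0.7 kcal/mol. For steps of this kind the more reliable ωB97M-V/def2-TZVP puts the gas-phase barrier about 6 kcal/mol higher than B3LYP-D3(BJ)/def2-SVP does.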